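`CC[N:5]=[N+:6]=[N-:7].COC(=O)CC[C:8]#[CH:1]>>CC[n:5]1[n:6][n:7][cH:1][c:8]1CCC(=O)OC`

`CC[N:5]=[N+:6]=[N-:7].CCOC(=O)C[C:8]#[CH:1]>>CCOC(=O)C[c:8]1[n:5](CC)[n:6][n:7][cH:1]1`

Each of the two reactions drawn here, read from left to right, is a 1,3-dipolar cycloaddition of an azide to an alkyne.

The single change between the two structures lies on the methylene carbon bound to the alkyne carbon C8: the (methoxycarbonyl)methyl member carries a (methoxycarbonyl)methyl group there, the ethoxycarbonyl member an ethoxycarbonyl group. That methylene carbon separates the changed group from C8, a reacting atom, and the group is bound not to a reacting atom but to a neighbour of one. The azide is the same molecule in each reaction: ethyl azide, a chain of N5, N6 and N7 with the ethyl group on N5. The other partner is a terminal alkyne, with hydrogen on C1 and the side chain on C8; this chain ends in a methyl ester in the (methoxycarbonyl)methyl member and in an ethyl ester in the ethoxycarbonyl member. In both reactions two bonds form, N5-C8 and N7-C1, and none of the drawn bonds breaks. Each product is a triazole, a five-membered ring running N5, N6, N7, C1, C8, with the ethyl group on N5, hydrogen on C1 and the ester-bearing side chain on C8.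

Electronic energy and the gas phase apply to every barrier here; the geometries come from B3LYP-D3(BJ)/def2-SVP for both levels; no lower barrier is named where the two lie within 1.0 kcal/mol; either member's barrier starts from the separated molecules.

The (methoxycarbonyl)methyl member's barrier stands at 22.1 kcal/mol and the ethoxycarbonyl member's at 20.0 kcal/mol at M06-2X/def2-TZVP; the ethoxycarbonyl member's is the lower by 2.1 kcal/mol.

For the (methoxycarbonyl)methyl member the barrier at ωB97M-V/def2-TZVP is 19.2 kcal/mol, for the ethoxycarbonyl member it is 17.0 kcal/mol, a gap of 2.2 kcal/mol with the ethoxycarbonyl member as the lower.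

With the change of level the (methoxycarbonyl)methyl member's barrier moves by -2.9 kcal/mol and the ethoxycarbonyl member's by -3.0 kcal/mol; the gap, the ethoxycarbonyl member's barrier less the (methoxycarbonyl)methyl member's, goes from -2.1 kcal/mol to -2.2 kcal/mol: a move of 0.1 kcal/mol.

Among 420 counted pairs that 327 reactions of the class form, 2.6 kcal/mol is the median size of a barrier's move and 0.1 kcal/mol that of a gap's; eight of ten gaps move by 0.3 kcal/mol or less; counted over the 229 pairs whose gap is called at M06-2X/def2-TZVP: the same order at ωB97M-V/def2-TZVP in 217, the other order in none, too close to call in 12; this pair is one of those counted.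

Should a further pair of this class come up, the gap at M06-2X/def2-TZVP carries over to ωB97M-V/def2-TZVP as it is, within 0.3 kcal/mol in eight cases of ten; a single barrier is another matter: its median move, 2.6 kcal/mol, is at least twice the gap's, 0.1 kcal/mol; how true either level is lies outside these numbers.

This pair's own move of the gap, 0.1 kcal/mol, lies within the 0.3 kcal/mol that covers eight cases of ten; and the order stands: the lower barrier is the ethoxycarbonyl member's at M06-2X/def2-TZVP and at ωB97M-V/def2-TZVP.

How often such an estimate holds was counted on some computed cases of the class; for further cases it may hold less often.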